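`O=[C:9]=[C:3](c1ncco1)c1ncco1.CO[C:6]#[CH:1]>>CO[C:6]1=[CH:1][C:3](c2ncco2)(c2ncco2)[C:9]1=O`

`O=[C:9]=[C:3](F)F.CO[C:6]#[CH:1]>>CO[C:6]1=[CH:1][C:3](F)(F)[C:9]1=O`

The two reactions drawn here belong to one class: read from left to right, each is a [2+2] cycloaddition of a ketene with an alkyne to a cyclobutenone.

The single change between the two structures is the pair of groups on C3 of the ketene: the oxazol-2-yl member carries two oxazol-2-yl rings there, and the fluoro member carries two fluorine atoms. Each oxazol-2-yl ring is a five-membered ring with one oxygen and one nitrogen, joined to C3 through the ring carbon that lies between those two heteroatoms. In both ketenes, C3 is doubly bonded to the central carbon C9, and C9 is doubly bonded to the terminal oxygen. The partner is the same alkyne in both reactions: its triple bond joins C1, which bears a hydrogen, to C6, which bears a methoxy group. Two bonds form in each reaction, C3-C1 and C9-C6, and none breaks. The double bond C3-C9 drops to a single bond, and the triple bond C6-C1 drops to a double bond. The varied groups therefore sit directly on a reacting atom, on C3, which gains the new bond to C1. Each product is a cyclobutenone whose four-membered ring runs through C1, C3, C9 and C6. In this ring, C9 is the carbonyl carbon, C6 keeps the methoxy group and is doubly bonded to C1, and C3 holds the two oxazol-2-yl rings in the oxazol-2-yl member and the two fluorine atoms in the fluoro member.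

Gaps of 1.0 kcal/mol or less are left uncalled; the energies at both levels rest on the geometries optimised at B3LYP-D3(BJ)/def2-SVP; either member's barrier starts from the separated molecules; electronic energy and the gas phase apply to every barrier here. For the oxazol-2-yl member the barrier at B3LYP/def2-SVP is 21.2 kcal/mol, for the fluoro member it is 8.1 kcal/mol: the two lie 13.1 kcal/mol apart, and the fluoro member has the lower barrier. The oxazol-2-yl member comes to a barrier of 13.1 kcal/mol at B3LYP-D3(BJ)/def2-SVP, the fluoro member to one of 2.8 kcal/mol, a gap of 10.3 kcal/mol with the fluoro member as the lower. From B3LYP/def2-SVP to B3LYP-D3(BJ)/def2-SVP the oxazol-2-yl member's barrier moves by -8.1 kcal/mol and the fluoro member's by -5.3 kcal/mol; the gap, the fluoro member's barrier less the oxazol-2-yl member's, goes from -13.1 kcal/mol to -10.3 kcal/mol: a move of 2.8 kcal/mol. Over 66 counted pairs, made of 59 reactions of this class, by size, the median move is 5.9 kcal/mol for a barrier and 1.1 kcal/mol for a gap, and eight gaps of ten move by 1.9 kcal/mol or less; the order that is called at B3LYP/def2-SVP, in 53 pairs, stands at B3LYP-D3(BJ)/def2-SVP in 51, is turned round in none and is too close to call in 2; the count takes in this pair too. As for a further pair of this class, carry the gap over from B3LYP/def2-SVP to B3LYP-D3(BJ)/def2-SVP unchanged and allow 1.9 kcal/mol, which covers eight cases of ten; against a gap's 1.1 kcal/mol, a barrier's own median move is 5.9 kcal/mol: twice as much or more; these numbers are on the change of level alone, not on how true either level is. This pair's gap moves by 2.8 kcal/mol, beyond the allowance of 1.9 kcal/mol; and the order stands: the lower barrier is the fluoro member's at B3LYP/def2-SVP and at B3LYP-D3(BJ)/def2-SVP.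

How often such an estimate holds was counted on some computed cases of the class; for further cases it may hold less often.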